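I start with what is drawn. The reactant is `C[C:5]1([N+:8]#[C-:3])CO1`. C5 is a ring carbon of an epoxide, a ring of three atoms as drawn. C5 carries a methyl group, the ring oxygen, the ring methylene and the isocyano group. That group hangs on C5 through N8. N8 bears the formal positive charge, and the terminal carbon C3 bears the formal negative one.

The product is `C[C:5]1([C:3]#[N:8])CO1`. The epoxide is still there. The methyl group is still there. The two-atom group is now turned round, and C5 holds it through C3. The formal charges are gone from the drawing.

So the bookkeeping is short. C5-N8 breaks. C5-C3 forms. The triple bond between C3 and N8 is drawn triple on both sides, and I leave it alone. At the saddle point the reacting atoms C5, C3 and N8 form a ring of three atoms. I commit to that picture: the group slides over C5 from one end to the other within a single step.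

Now the energies, and I fix my convention: what follows is electronic energy at B3LYP-D3(BJ)/def2-SVP in the gas phase wherever nothing else is named, with each barrier counted from the minimum at the reactant end of the path. The saddle point and the minima on both sides were optimised at B3LYP-D3(BJ)/def2-SVP. Every other level is a single point on those structures.

How high is the climb out of the isocyanide? And how does the number move when the level changes?

I take the geometry's own level as my start. There the calculation finds a barrier of 42.6 kcal/mol in electronic energy above the minimum at the reactant end of the path at B3LYP-D3(BJ)/def2-SVP in the gas phase. I strip off the dispersion term and keep the basis set, and I get a barrier of 42.8 kcal/mol in electronic energy above the minimum at the reactant end of the path at B3LYP/def2-SVP//B3LYP-D3(BJ)/def2-SVP in the gas phase. I go on to the remaining level, where the step has a barrier of 38.8 kcal/mol in electronic energy above the minimum at the reactant end of the path at M06-2X/def2-TZVP//B3LYP-D3(BJ)/def2-SVP in the gas phase.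

Next, where does the path end? The geometry's own level gives a -16.4 kcal/mol reaction energy in electronic energy between the minima at the two ends of the path at B3LYP-D3(BJ)/def2-SVP in the gas phase. The second level returns a -16.6 kcal/mol reaction energy in electronic energy between the minima at the two ends of the path at B3LYP/def2-SVP//B3LYP-D3(BJ)/def2-SVP in the gas phase. The third level yields a -16.4 kcal/mol reaction energy in electronic energy between the minima at the two ends of the path at M06-2X/def2-TZVP//B3LYP-D3(BJ)/def2-SVP in the gas phase.

Now the shifts in the barrier, in the same order. On the dispersion term: at B3LYP-D3(BJ)/def2-SVP, in electronic energy, the D3(BJ) dispersion term moves the barrier, counted from the minimum at the reactant end of the path, by 0.2 kcal/mol, which counts as about the same. On the last level: set against B3LYP-D3(BJ)/def2-SVP, M06-2X/def2-TZVP//B3LYP-D3(BJ)/def2-SVP lowers the barrier, counted from the minimum at the reactant end of the path, by 3.7 kcal/mol, both in electronic energy in the gas phase.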